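`COC(=O)[C:7](C#N)=[N+:4]=[N-:2].C[C:9]#[CH:5]`

The forecaster thought first of a ring closure in one move, with the diazo carbon and the outer nitrogen adding across the triple bond. I follow that line before I look at any number. The forecaster reasoned that the ester group and the cyano group on C7 pull density out of the diazo unit, so that the empty orbital of this molecule should carry the reaction. It pictured the biggest lobe of that orbital on C7, which is probably mistaken, since in a molecule like this the empty orbital lies mainly on the diazo nitrogens. The forecaster argued that the methyl group pushes density toward the terminal carbon of the alkyne, so that the filled orbital there should be biggest at C5. From this pairing it expected the carbon-carbon contact to be the tighter one at the saddle point, and the nitrogen-carbon contact was expected to stay longer. The forecaster thought the two groups on C7 would bring the barrier down, while it judged that the alkyne is only a fair nucleophile and would keep the barrier from vanishing. The forecaster reasoned that two sigma bonds made from pi bonds should release a lot of heat, so the transition state should come early.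

Now I go through it myself. I start with the drawn structures. The reaction is `COC(=O)[C:7](C#N)=[N+:4]=[N-:2].C[C:9]#[CH:5]>>COC(=O)[C@@:7]1(C#N)[N:4]=[N:2][C:9](C)=[CH:5]1`. To fix the names, partner A is `COC(=O)[C:7](C#N)=[N+:4]=[N-:2]`, which bears N2, N4 and C7, and partner B is `[CH:5]#[C:9]C`, which bears C5 and C9. C7-C5 forms. N2-C9 forms. The product holds a ring of five atoms, with the ester group and the cyano group both still on C7 and the methyl group on C9.

Geometry comes next. I ask how close C7 and C5 have come. The optimised saddle point has a C7-C5 distance of 2.22 Å at the transition state. On that contact, the forecast of 2.20 Å for C7-C5 was 0.02 Å too short, which counts as a hit. I move to the other new contact, for which the same structure has an N2-C9 distance of 2.19 Å. The forecast of 2.50 Å for N2-C9 was 0.31 Å too long.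

How far have the bonds changed? I need a definition here: by bond order is meant the Wiberg bond order in the IAO basis, by charge the IAO charge, at B3LYP-D3(BJ)/def2-SVP. With that settled, C7-C5 has made 30% of its change in bond order at the transition state, and N2-C9 has made 29% of its change in bond order. I also note a synchronicity of 0.99 at the transition state. As to where the saddle point sits along the path, the blind forecast that the transition state would be early holds: this is an early transition state.

What does the approach cost each molecule? One convention before any energy: what follows is enthalpy at ωB97M-V/def2-TZVP on geometries from B3LYP-D3(BJ)/def2-SVP in the gas phase wherever nothing else is named, with each barrier counted from the complex of the two partners. For the shapes, the electronic distortion energy of partner B at B3LYP-D3(BJ)/def2-SVP in the gas phase, 9.8 kcal/mol, is smaller than that of partner A, 24.2 kcal/mol. Against that cost stands an electronic interaction energy of -16.9 kcal/mol between the two distorted partners at the transition state at B3LYP-D3(BJ)/def2-SVP in the gas phase. I check the end of the path too, where the calculation finds a reaction energy of -35.6 kcal/mol in enthalpy between the minima at the two ends of the path at ωB97M-V/def2-TZVP//B3LYP-D3(BJ)/def2-SVP in the gas phase.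

The height of the climb is the remaining question. I commit to one value, and the computed profile has a barrier in enthalpy above the complex of the two partners at ωB97M-V/def2-TZVP//B3LYP-D3(BJ)/def2-SVP in the gas phase that comes to 26.3 kcal/mol. For this climb, the blind forecast of 16.0 kcal/mol for the barrier in enthalpy above the complex of the two partners at ωB97M-V/def2-TZVP//B3LYP-D3(BJ)/def2-SVP in the gas phase was 10.3 kcal/mol too low.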